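`N#C[C:7]#[N+:2][O-:1].COC(=O)[C:6](SC)=[CH2:4]`

Two bonds have to be made: C7-C4 forms between the carbon end of `N#C[C:7]#[N+:2][O-:1]` and the methylene carbon of `COC(=O)[C:6](SC)=[CH2:4]`, and O1-C6 forms between the oxide oxygen and the alkene carbon that bears the methylthio group and the methyl ester group. No bond breaks outright. As drawn, C7-N2 drops to a double bond and C4-C6 drops to a single bond, and the formal charges on N2 and O1 of the starting molecule are absent from `COC(=O)[C@@:6]1(SC)[O:1][N:2]=[C:7](C#N)[CH2:4]1`. The drawn product holds a ring made of O1, N2, C7, C4 and C6, with the cyano group still on C7 and both substituents of C6 kept in place, so C6 becomes a carbon with four different neighbours. At the saddle point the reacting atoms form a ring of five atoms, and the ester carbonyl group is s-trans to the reacting C4-C6 double bond. The structures of the saddle point and of the minima on both sides were optimised at B3LYP-D3(BJ)/def2-SVP in the gas phase; every other level enters as a single point on those structures. How high is the barrier at the level of the optimisation? What does each of the other levels give for the same saddle point, and which way does each shift go? An energy needs a convention: barriers are counted from the separated molecules; unless something else is named they are given in electronic energy, in the gas phase, at B3LYP-D3(BJ)/def2-SVP. For the optimised saddle point the calculation finds a 3.1 kcal/mol barrier in electronic energy above the separated molecules at B3LYP-D3(BJ)/def2-SVP in the gas phase. The ring closure comes with a reaction energy in electronic energy between the separate, relaxed molecules of the two sides at B3LYP-D3(BJ)/def2-SVP in the gas phase that comes to -41.3 kcal/mol. The nearest level by name is the same one without its dispersion term, which yields a 10.4 kcal/mol barrier in electronic energy above the separated molecules at B3LYP/def2-SVP//B3LYP-D3(BJ)/def2-SVP in the gas phase. The part of that term is stated directly: at B3LYP-D3(BJ)/def2-SVP, in electronic energy, the D3(BJ) dispersion term lowers the barrier, counted from the separated molecules, by 7.3 kcal/mol. Next in the same basis set comes an 8.0 kcal/mol barrier in electronic energy above the separated molecules at ωB97X-D/def2-SVP//B3LYP-D3(BJ)/def2-SVP in the gas phase. As for the direction, set against B3LYP-D3(BJ)/def2-SVP, ωB97X-D/def2-SVP//B3LYP-D3(BJ)/def2-SVP raises the barrier, counted from the separated molecules, by 4.8 kcal/mol, both in electronic energy in the gas phase. Two levels remain that share a name and differ in basis set. One of them has a 7.2 kcal/mol barrier in electronic energy above the separated molecules at M06-2X/6-31G(d)//B3LYP-D3(BJ)/def2-SVP in the gas phase. In the comparison, set against B3LYP-D3(BJ)/def2-SVP, M06-2X/6-31G(d)//B3LYP-D3(BJ)/def2-SVP raises the barrier, counted from the separated molecules, by 4.1 kcal/mol, both in electronic energy in the gas phase. Its reaction energy is computed as a reaction energy in electronic energy between the separate, relaxed molecules of the two sides at M06-2X/6-31G(d)//B3LYP-D3(BJ)/def2-SVP in the gas phase that comes to -53.1 kcal/mol. The other has an 8.4 kcal/mol barrier in electronic energy above the separated molecules at M06-2X/6-311+G(d,p)//B3LYP-D3(BJ)/def2-SVP in the gas phase. Here, set against B3LYP-D3(BJ)/def2-SVP, M06-2X/6-311+G(d,p)//B3LYP-D3(BJ)/def2-SVP raises the barrier, counted from the separated molecules, by 5.3 kcal/mol, both in electronic energy in the gas phase. The product side at this level is described by a reaction energy in electronic energy between the separate, relaxed molecules of the two sides at M06-2X/6-311+G(d,p)//B3LYP-D3(BJ)/def2-SVP in the gas phase that comes to -49.8 kcal/mol.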